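`O=[C:8]=[CH:5]Br.COC(C[CH:9]=[O:3])OC>>COC(C[C@@H:9]1[C@H:5](Br)[C:8](=O)[O:3]1)OC`

`O=[C:8]=[CH:5]F.COC(C[CH:9]=[O:3])OC>>COC(C[C@H:9]1[C@@H:5](F)[C:8](=O)[O:3]1)OC`

The pair shown is made of two reactions of a single class: from left to right as drawn, a [2+2] cycloaddition of a ketene with a carbonyl compound to a beta-lactone each time.

The bromo member and the fluoro member start from one aldehyde, in which the carbonyl carbon C9 is doubly bonded to O3 and carries a methylene link to a carbon with two methoxy groups. Its partner on the left-hand side is a ketene: C8 stands between its own oxygen and C5, with a double bond to each, and C5 bears one hydrogen and one halogen atom. The right-hand side of each reaction is a single molecule, a beta-lactone, with a four-membered ring made of three carbons and one oxygen. Two bonds form in both members: C5-C9 joins the halogen-bearing ketene carbon to the aldehyde carbon, and C8-O3 joins the central ketene carbon to the aldehyde oxygen. C5-C8 drops to a single bond, and C9-O3 drops to a single bond. The one group that is changed is the halogen: the bromo member has a bromine atom, the fluoro member a fluorine atom. On each side it sits on C5, an atom whose bonds change: the ketene carbon on the left-hand side, the ring carbon between C8 and C9 on the right-hand side.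

What is compared throughout is the electronic reaction energy at B3LYP-D3(BJ)/def2-SVP; both reaction energies are defined alike: the difference between the separate, relaxed molecules of the two sides, with the left-hand side subtracted; the same structures, those optimised in the gas phase, are used in both media; lower means further towards the negative; at 1.0 kcal/mol or less apart, two reaction energies are too close to call.

Taken in the gas phase, the reaction energy is -36.4 kcal/mol in the bromo member's case and -46.5 kcal/mol in the fluoro member's: a difference of 10.1 kcal/mol, and the fluoro member lies lower.

The bromo member has a reaction energy of -37.0 kcal/mol in a conductor-like polarizable continuum model of acetonitrile, the fluoro member one of -46.2 kcal/mol; the fluoro member's reaction energy is the lower of the two, by 9.2 kcal/mol.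

Run the fluoro member's reaction forwards and the bromo member's backwards, on paper: the energy of that exchange is the fluoro member's reaction energy less the bromo member's.

The shifts from the gas phase to the conductor-like model of acetonitrile are -0.6 kcal/mol (the bromo member) and +0.3 kcal/mol (the fluoro member); that takes the difference from -10.1 kcal/mol to -9.2 kcal/mol: a change of 0.9 kcal/mol.

For this class the count runs over 461 pairs, which draw on 357 reactions: the median shift of a reaction energy is 0.5 kcal/mol in size, the median change of a difference 0.3 kcal/mol; eight in ten differences change by 0.8 kcal/mol or less; for the 393 pairs that can be ranked in the gas phase, the ranking in the conductor-like model of acetonitrile is the same in 383, reversed in none and too close to call in 10; that count includes this pair.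

On a further pair from this class, no correction is applied: the difference in the gas phase is taken over in the conductor-like model of acetonitrile, and eight times out of ten that misses by 0.8 kcal/mol or less; the ranking is kept in 383 of 393 ranked pairs; for a single reaction energy the median shift is 0.5 kcal/mol, above the difference's 0.3 kcal/mol yet under two times that; agreement between the two settings is counted; the accuracy of the continuum model is a separate matter.

The rule, applied to this pair, misses by 0.9 kcal/mol, outside the 0.8 kcal/mol allowed; the fluoro member stays the lower member, in the gas phase and in the conductor-like model of acetonitrile.

How often such an estimate holds was counted on some computed cases of the class; for further cases it may hold less often.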